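`C[C@H](c1ccc(F)cc1)[CH:7]=[O+:6][BH-:9](C)C`

B9 carries two methyl groups and the hydrogen H9, and its fourth bond goes to O6. C7, on the other side of O6, carries one hydrogen of its own and a stereocentre carbon with a methyl group, a hydrogen and a para-fluorophenyl ring. The step as drawn is `C[C@H](c1ccc(F)cc1)[CH:7]=[O+:6][BH-:9](C)C>>C[C@H](c1ccc(F)cc1)[CH2:7][O:6][B:9](C)C`.

The step drawn here, read from left to right, is a hydride shift from boron to carbon in the Lewis adduct of a borane and a carbonyl compound.

The reactant is a single molecule: an aldehyde whose carbonyl oxygen, O6, is bound to a dimethylborane unit. The drawing gives it two formal charges, plus on O6 and minus on B9. Boron has four bonds here, and O6 has three counting the double bond to C7. H9 stands on B9, and C7 is two bonds away from B9 through O6, so the hydrogen starts on boron and ends on the carbon at the other end of that chain. One bond forms and one breaks: H9-C7 forms, B9-H9 breaks. C7-O6 drops to a single bond in the same step. The two methyl groups on boron, the fluorine, the phenyl ring and the stereocentre next to C7 stand on both sides of the drawing with their bonds unchanged. The product `C[B:9](C)[O:6][CH2:7][C@H](C)c1ccc(F)cc1` is drawn uncharged: C7 now bears two hydrogens, the former H9 among them, and is a methylene group, while B9 has three bonds, to its two methyl groups and to O6.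

Gas phase, electronic energies, barriers from the reactant at its lowest located minimum; the geometries come from B3LYP-D3(BJ)/def2-SVP. The barrier of this step: 15.2 kcal/mol at B3LYP/def2-SVP; 13.6 kcal/mol at B3LYP-D3(BJ)/def2-SVP; the move, -1.6 kcal/mol. Among the 30 steps of its class computed alike the median move is -1.0 kcal/mol; between -1.8 kcal/mol and -0.7 kcal/mol lie eight of ten: this step lies inside that span. For a next step of this class computed alike: add the class's median to the barrier at B3LYP/def2-SVP and allow for 0.8 kcal/mol: so near the sum came to the barrier at B3LYP-D3(BJ)/def2-SVP in eight of ten or more of these steps. On this step itself 15.2 kcal/mol with the median added gives 14.2 kcal/mol, 0.6 kcal/mol from the 13.6 kcal/mol at B3LYP-D3(BJ)/def2-SVP: within that allowance.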